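In `C[C:5](=O)[C@@H:3](C)[C:6](N)=[O:1]` the carbon C3 carries a hydrogen, a methyl group and two carbonyl carbons. One of them, C5, belongs to an acetyl group. The other, C6, belongs to a primary amide and bears the oxygen O1 and the amino group.

What has to happen to reach `C[C:5](=O)[O:1]/[C:6](N)=[CH:3]\C`? The acetyl group leaves carbon and ends on oxygen. The bond C3-C5 breaks, and the bond C5-O1 forms. In the drawn structures C3-C6 rises to a double bond, while C6-O1 drops to a single bond. The methyl group and the hydrogen stay on C3, and the amino group stays on C6.

Which atoms take part at the saddle point? They are C5, C3, C6 and O1, and there they form a ring of four atoms. The acetyl carbon C5 is the atom that passes from one end of the three-atom chain C3, C6, O1 to the other.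

How high is the climb to that ring, and at which level was its geometry found? One convention comes before any energy: what follows is electronic energy at B3LYP-D3(BJ)/def2-SVP in the gas phase wherever nothing else is named, with each barrier counted from the minimum at the reactant end of the path. For the acetyl shift the calculation gives a 59.3 kcal/mol barrier in electronic energy above the minimum at the reactant end of the path at B3LYP-D3(BJ)/def2-SVP in the gas phase. On the product side it gives a reaction energy of 18.1 kcal/mol in electronic energy between the minima at the two ends of the path at B3LYP-D3(BJ)/def2-SVP in the gas phase.

What remains of these two numbers when the dispersion term is left out of the same functional? The calculation then gives a 59.2 kcal/mol barrier in electronic energy above the minimum at the reactant end of the path at B3LYP/def2-SVP//B3LYP-D3(BJ)/def2-SVP in the gas phase. As for the correction itself, at B3LYP-D3(BJ)/def2-SVP, in electronic energy, the D3(BJ) dispersion term moves the barrier, counted from the minimum at the reactant end of the path, by 0.0 kcal/mol, which counts as about the same. The enol ester then lies at a reaction energy of 16.2 kcal/mol in electronic energy between the minima at the two ends of the path at B3LYP/def2-SVP//B3LYP-D3(BJ)/def2-SVP in the gas phase.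

What does another functional with another basis set give? For the climb the calculation returns a 60.3 kcal/mol barrier in electronic energy above the minimum at the reactant end of the path at M06-2X/def2-TZVP//B3LYP-D3(BJ)/def2-SVP in the gas phase. The product end comes out as a reaction energy of 15.9 kcal/mol in electronic energy between the minima at the two ends of the path at M06-2X/def2-TZVP//B3LYP-D3(BJ)/def2-SVP in the gas phase. How does that barrier stand against the one at the geometry's own level? According to the calculation, going from B3LYP-D3(BJ)/def2-SVP to M06-2X/def2-TZVP//B3LYP-D3(BJ)/def2-SVP, in electronic energy in the gas phase, raises the barrier, counted from the minimum at the reactant end of the path, by 1.1 kcal/mol.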